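Look at the drawn reaction with me, `C#[C:7][NH:2][C:1](O)=[O:4]>>[H]/[N:2]=[C:1](\O)[O:4][C:7]#C`, and start with the groups on the reacting atoms: N2 bears a hydrogen and an ethynyl group attached through C7, and C1 bears a hydroxyl group and the doubly bonded O4. In this step a carbon-oxygen bond forms, a carbon-nitrogen bond breaks, a carbon-nitrogen single bond becomes a double bond and a carbon-oxygen double bond becomes a single bond; the steps of its class, steps that start from one molecule, taken from two public data sets and computed anew, all share this pattern of bonds between the same elements. The sorting looks at the changing bonds and at which of them share an atom, at nothing beyond in the molecule; the members hold up to 10 non-hydrogen atoms. What is the starting molecule? It is a carbamic acid with a terminal alkyne on its nitrogen, and you count six non-hydrogen atoms in it, four of which react. What lies beyond C7? A triple bond to the end carbon, which carries a hydrogen. Which bonds change? C7-O4 is the new bond, and N2-C7 breaks. N2-C1 rises to a double bond, and C1-O4 drops to a single bond. Where do these four bonds meet? At the saddle point, the reacting atoms C7, N2, C1 and O4 form a ring of four atoms. And what is new in the product? O4 now bears the ethynyl group, while N2, double-bonded to C1, is an imine nitrogen bearing one hydrogen. Both barriers count from the minimum at the reactant end of the path, at B3LYP-D3(BJ)/def2-SVP in the gas phase, with geometries and harmonic frequencies of that level; in this class one molecule passes through the saddle point. The energy that vibrations keep at absolute zero, the zero-point energy, differs between starting point and saddle point: that difference is added to the electronic barrier. -2.1 kcal/mol: that is the correction of this step, whose barrier is 74.8 kcal/mol in electronic energy and 72.7 kcal/mol with zero-point energy. 111 of this class's steps give a median correction of -2.5 kcal/mol; their middle four fifths span -2.8 kcal/mol to -1.6 kcal/mol; the step told here lies inside that range. With 2.5 kcal/mol taken off, the electronic barrier met the barrier with zero-point energy within 0.9 kcal/mol in at least four of five counted steps; the same serves for a further step of the class. For this step the median correction gives 72.3 kcal/mol, the computed barrier 72.7 kcal/mol: a gap of 0.4 kcal/mol, inside the margin.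

How often such an estimate holds was counted on some computed cases of the class; for further cases it may hold less often.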